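`CC(C)C[CH2:9][c:7]1[n:4][o:3][c:1](=O)[o:8]1>>CC(C)C[CH2:9][N:4]=[C:7]=[O:8].O=[C:1]=[O:3]`

`CCC(=O)[CH2:9][c:7]1[n:4][o:3][c:1](=O)[o:8]1>>CCC(=O)[CH2:9][N:4]=[C:7]=[O:8].O=[C:1]=[O:3]`

One class holds both reactions shown: taken from left to right as drawn, either one is a loss of carbon dioxide from a dioxazolone to an isocyanate (the Lossen type).

The single change between the two structures is the group on C9: the isobutyl member bears an isobutyl group there, the propanoyl member a propanoyl group, attached through its carbonyl carbon. On the left-hand side of each reaction stands one molecule, built on a five-membered ring of two carbons, one nitrogen and two oxygens. In that ring, C7 bears C9 and C1 bears an exocyclic oxygen; N4 and O3 link these two carbons along one path, O8 along the other. On the right-hand side stand two molecules: carbon dioxide, which holds C1 and O3, and an isocyanate, which holds the chain N4, C7 and O8. The right-hand side has one new bond: C9-N4 forms. Three bonds of the left-hand side are gone: C9-C7, N4-O3 and C1-O8 break. C7-O8 rises to a double bond, and O3-C1 rises to a double bond. The changed group stands directly on an atom whose bonds change: on the left-hand side C9 joins it to C7, on the right-hand side to N4. No bond within the group changes.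

In the solvent model no structure is relaxed again: reactants and products stand as optimised in the gas phase; a reaction energy is, for both members, the difference between the separate, relaxed molecules of the two sides, left-hand side subtracted from right-hand side; two reaction energies within 1.0 kcal/mol of each other are too close to call; otherwise the more negative one is named as the lower; neither the kind of energy nor the level changes: each number is an electronic reaction energy at B3LYP-D3(BJ)/def2-SVP.

The isobutyl member's reaction energy in the gas phase amounts to -38.7 kcal/mol, the propanoyl member's to -41.7 kcal/mol; the difference comes to 3.0 kcal/mol, and the lower value belongs to the propanoyl member.

The isobutyl member has a reaction energy of -37.4 kcal/mol in a conductor-like polarizable continuum model of acetonitrile, the propanoyl member one of -40.4 kcal/mol: a difference of 3.0 kcal/mol, and the propanoyl member lies lower.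

The difference, the propanoyl member's reaction energy less the isobutyl member's, is itself a reaction energy: that of a formal exchange, the propanoyl member's reaction run forwards and the isobutyl member's run backwards.

On going from the gas phase to the conductor-like model of acetonitrile the reaction energy of the isobutyl member shifts by +1.3 kcal/mol, the one of the propanoyl member by +1.3 kcal/mol; the difference is -3.0 kcal/mol both times: unchanged to the tenth.

For 269 pairs from 190 reactions of the class, the median sizes are 1.1 kcal/mol for the shift of a reaction energy and 0.2 kcal/mol for the change of a difference; in eight pairs out of ten the change stays at 0.5 kcal/mol or less; of 104 pairs with a lower member in the gas phase, that member is still the lower in the conductor-like model of acetonitrile in 96, the other one in none, and the call is too close in 8; this pair is part of that count.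

If the pair is a new one of this class, no correction is applied: the difference in the gas phase is taken over in the conductor-like model of acetonitrile, and eight times out of ten that misses by 0.5 kcal/mol or less; the lower member stays the lower in 96 of 104 pairs that can be ranked; for a single reaction energy the median shift is 1.1 kcal/mol, two times the difference's 0.2 kcal/mol or more; the 0.5 kcal/mol reflects how the differences scatter, not how accurate the continuum model is.

In this pair the difference is the same to the tenth at both settings, within the rule's 0.5 kcal/mol; the ranking is the same both times: the propanoyl member lies lower in the gas phase and in the conductor-like model of acetonitrile.

How often such an estimate holds was counted on some computed cases of the class; for further cases it may hold less often.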